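The reactant `C[C:7](C)=[N:4]O[C:5](=[O:6])O` carries two methyl groups on C7, which is drawn with a double bond to N4. From N4 a single oxygen atom leads on to C5, and C5 bears a hydroxyl group and the doubly bonded O6. The two double bonds are thus separated by one linking oxygen.

The product `C[C:7]1(C)[O:6][C:5]2(O)O[N:4]12` is bicyclic. C5-N4 forms and C7-O6 forms. The drawn double bonds C5-O6 and C7-N4 each drop to a single bond. The four reacting atoms make a ring of four, and C5, N4 and the linking oxygen make a ring of three that shares one edge with it.

Which of the two new bonds should move first? The forecaster reasoned that the lone pair on N4 sits one atom away from C5 and would attack it as a nucleophile. It reasoned that this attack would push electron density onto O6, and that only then could O6 reach for C7. The methyl groups on C7 were expected to leave that sequence untouched.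

Would there be a resting point between the two closures? The forecaster thought that a species with only the small ring closed would have nothing to stabilise it and should collapse at once. It therefore expected one continuous passage.

Where should the summit lie, and how high? The forecaster argued that two pi bonds would be traded for a very tight bicyclic skeleton, so the step should cost much energy. It expected a summit close to the product in geometry and a barrier above those of ordinary cycloadditions.

Now the path itself, with two conventions set down beforehand: unless something else is named, an energy here is an electronic energy at B3LYP-D3(BJ)/def2-SVP in the gas phase, and a barrier is counted from the minimum at the reactant end of the path. Further, bond orders are Wiberg bond orders in the IAO basis.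

The place to look near the start of the stretch is the pair of open contacts across the future ring of four: at 4% of the stretch of the path in which the bonds change the electronic energy at B3LYP-D3(BJ)/def2-SVP in the gas phase is 34.9 kcal/mol above the minimum at the reactant end of the path, with C5-N4 at 2.19 Å (bond order 0.02), C7-O6 at 2.14 Å (0.10).

On the sequence: the blind forecast that C5-N4 would change before C7-O6 along the path does not hold: along the path C7-O6 changes before C5-N4.

On the number of stages: the forecast that the path would run in one stage holds: along the path the bonds change in one stage.

The next thing to look for is the summit. For its height the calculation gives a barrier of 62.7 kcal/mol in electronic energy above the minimum at the reactant end of the path at B3LYP-D3(BJ)/def2-SVP in the gas phase. On the same geometries the calculation also gives a barrier of 57.7 kcal/mol in electronic energy above the minimum at the reactant end of the path at ωB97M-V/def2-TZVP//B3LYP-D3(BJ)/def2-SVP in the gas phase.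

On the height: the blind forecast of 47.0 kcal/mol for the barrier in electronic energy above the minimum at the reactant end of the path at B3LYP-D3(BJ)/def2-SVP in the gas phase came out 15.7 kcal/mol too low.

On the position of the summit: the blind forecast that the transition state would be late does not hold: judged by how far the bond changes have come, the transition state is central.

What remains is the far end of the stretch, where both contacts of the ring of four are to be inspected again: at 99% of the stretch of the path in which the bonds change the electronic energy at B3LYP-D3(BJ)/def2-SVP in the gas phase is 51.4 kcal/mol above the minimum at the reactant end of the path, with C5-N4 at 1.56 Å (bond order 0.78), C7-O6 at 1.47 Å (0.87).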